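What did the forecaster have in front of it? The structures, the list of bonds that change, the method and the medium. No energy, no distance, no bond order. I start from the same place.

The reactant is `Oc1ccc([C@H:5]([CH2:8][CH:7]=[CH2:3])[CH:6]=[CH2:9])cc1`. The product is `Oc1ccc(/[CH:5]=[CH:6]\[CH2:9][CH2:3][CH:7]=[CH2:8])cc1`. I read the connections. C5 carries the hydroxyphenyl ring, the vinyl group of C6 and C9, and the allyl chain of C8, C7 and C3. C8-C5 breaks. C3-C9 forms. C5-C6 rises to a double bond and C7-C8 rises to a double bond. C6-C9 drops to a single bond and C3-C7 drops to a single bond. The reacting atoms form a ring of six atoms at the saddle point, and its shape is a boat.

Now the forecast. The forecaster reasoned that the boat shape should cost energy compared with a chair arrangement of the same atoms. It reasoned that the hydroxyphenyl group on C5 would stabilise radical character at the carbon that gives up its bond. The barrier was therefore expected above the chair value but pulled down by the aryl group. The forecaster thought that the same group would let the breaking bond stretch while the forming bond stayed tighter. It expected C8-C5 to be the longer of the two distances. The forecaster argued that the new double bond next to the ring should release energy and push the saddle point toward the reactant side. It judged that the aryl-induced stretching would offset this, so the transition state should be central.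

I go to the geometry. I take the forming bond. The optimised saddle point has a C3-C9 distance of 2.37 Å at the transition state. For this contact, the forecast of 2.15 Å for C3-C9 is 0.22 Å shorter than the calculated value. Then the bond that goes. I find a C8-C5 distance of 2.31 Å. The forecast of 2.35 Å for C8-C5 is 0.04 Å longer than the calculated value and counts as a hit. But the guess that C8-C5 would be the longer of the two distances does not hold: C3-C9 is slightly longer.

Next question: how far has each bond come? A convention is needed here: the bond orders are of Wiberg's kind, in the IAO basis and the charges are IAO charges, at B3LYP-D3(BJ)/def2-SVP. On the forming side, C3-C9 stands at 31% of its change in bond order at the transition state. On the breaking side, C8-C5 stands at 64% of its change in bond order. Over the pair, the two forming and breaking bonds have made 48% of their change in bond order on average. As to where the saddle point lies on the path, the blind forecast that the transition state would be central holds: this is a central transition state.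

Only the height is left. I fix the convention once: what follows is electronic energy with zero-point energy at ωB97M-V/def2-TZVP on geometries from B3LYP-D3(BJ)/def2-SVP in the gas phase wherever nothing else is named, with each barrier counted from the minimum at the reactant end of the path. The climb through the boat comes out as a barrier of 46.6 kcal/mol in electronic energy with zero-point energy above the minimum at the reactant end of the path at ωB97M-V/def2-TZVP//B3LYP-D3(BJ)/def2-SVP in the gas phase. Set against that number, the blind forecast of 36.0 kcal/mol for the barrier in electronic energy with zero-point energy above the minimum at the reactant end of the path at ωB97M-V/def2-TZVP//B3LYP-D3(BJ)/def2-SVP in the gas phase lies 10.6 kcal/mol under the calculated value.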